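Let us begin with what the forecaster has in front of it: the structures, the bonds that change, the level, the medium and the question asked. It has no number from the calculation, neither an energy nor a distance nor a bond order.

We write the step on the board: `O=[C:1]1[C@@H:5]2[C@H](F)C[C@@H:7]([CH:8]=[CH:3]2)[O:9]1>>O=[C:1]=[O:9].F[C@@H]1C[CH:7]=[CH:8][CH:3]=[CH:5]1`.

The step drawn here, read from left to right, is a retro-Diels-Alder loss of carbon dioxide from the bicyclic adduct of a 2-pyrone and an alkene.

Let us read the left side slowly. Three bridges of two atoms each join C5 and C7. One bridge is C1 and O9: C1 carries the carbonyl oxygen and is bonded to C5 and to O9, and O9 is bonded to C7. The second bridge is C3 and C8, joined by the one double bond of the carbon skeleton. The third bridge is a carbon bearing fluorine, next to C5, and a methylene carbon, next to C7. Two bonds break, C5-C1 and C7-O9. As drawn, O9-C1 rises to a double bond, C5-C3 and C8-C7 rise to double bonds, and C3-C8 drops to a single bond. On the right side stand carbon dioxide and a carbon ring that keeps the fluorine and carries two double bonds.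

Now the forecaster's reasoning. The forecaster judged C5-C1 to be the weaker and more polarizable of the two breaking bonds. It reasoned that this bond should stretch furthest. The forecaster thought that lone pairs on oxygen would give C7-O9 some lasting stabilization. It concluded that the carbon-carbon distance should end up noticeably longer than the carbon-oxygen distance. The forecaster expected only a moderate release of energy from the step. It concluded that the transition state should sit roughly midway between the two ends, central in look. The forecaster reasoned that related steps should give a guide to the barrier. The forecaster expected the fluorine to add a little to that barrier.

We turn to the saddle point, where the calculation locates a transition state with a single imaginary frequency of 550i cm-1. Of the stretching of the two breaking bonds in the imaginary mode, C5-C1 makes up 63%.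

Take the carbon-carbon bond: the path runs from a C5-C1 distance of 1.53 Å at the reactant end of the path to a C5-C1 distance of 1.80 Å at the transition state. The forecast of 2.25 Å for C5-C1 is 0.45 Å longer than the calculated value.

Now the carbon-oxygen bond, where we compare a C7-O9 distance of 1.45 Å at the reactant end of the path with a C7-O9 distance of 2.15 Å at the transition state. The forecast of 2.05 Å for C7-O9 is 0.10 Å shorter than the calculated value and counts as a hit. But the guess that the carbon-carbon bond would stretch furthest and end up longer than the carbon-oxygen bond does not hold.

To say how far each bond has come we need a convention: by bond order is meant the Wiberg bond order in the IAO basis, by charge the IAO charge, at B3LYP-D3(BJ)/def2-SVP. The two breaking bonds stand at a C5-C1 bond order of 0.57 at the transition state and a C7-O9 bond order of 0.29. In the carbon ring we read a C5-C3 bond order of 1.26, a C8-C7 bond order of 1.42 and a C3-C8 bond order of 1.46. In the departing unit, C1 and O9 share an O9-C1 bond order of 1.50. C5-C1 has made 38% of its change in bond order, and C7-O9 has made 68% of its change in bond order. On average the two breaking bonds stand at 53% of their change in bond order. The blind forecast that the transition state would be central holds: this is a central transition state.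

As for the sequence, along the path C7-O9 changes before C5-C1. Along the path the bonds change in one stage.

Next come the charges of the departing pair. We set -0.34 e on O9 at the reactant end of the path beside -0.43 e on O9 at the transition state. For its partner the path runs from 0.51 e on C1 at the reactant end of the path to 0.54 e on C1 at the transition state.

That leaves the energy, and here we fix the convention: unless something else is named, an energy here is an electronic energy at ωB97M-V/def2-TZVP on geometries from B3LYP-D3(BJ)/def2-SVP in the gas phase and a barrier is counted from the minimum at the reactant end of the path. For the whole step we write down a reaction energy of -7.4 kcal/mol at ωB97M-V/def2-TZVP//B3LYP-D3(BJ)/def2-SVP in the gas phase, in electronic energy, between the minima at the two ends of the path. The climb to the saddle point comes out as a 38.6 kcal/mol barrier at ωB97M-V/def2-TZVP//B3LYP-D3(BJ)/def2-SVP in the gas phase, in electronic energy, above the minimum at the reactant end of the path. The blind forecast of 31.0 kcal/mol for the barrier in electronic energy above the minimum at the reactant end of the path at ωB97M-V/def2-TZVP//B3LYP-D3(BJ)/def2-SVP in the gas phase lies 7.6 kcal/mol under the calculated value.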